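`C[N-:9][N+:4]#[C:5]C(F)(F)F.C/[CH:6]=[CH:1]/CO`

A methyl group sits on N9 and a trifluoromethyl group on C5 in `C[N-:9][N+:4]#[C:5]C(F)(F)F`, while a methyl group sits on C6 and a hydroxymethyl group on C1 in `C/[CH:6]=[CH:1]/CO`. These two molecules give `C[N:9]1[N:4]=[C:5](C(F)(F)F)[C@H:6](C)[C@H:1]1CO`. The step drawn here, read from left to right, is a 1,3-dipolar cycloaddition of a nitrile imine to an alkene.

What does each molecule carry at its reacting atoms? In the nitrile imine the chain runs N9, N4, C5. N9 carries the formal negative charge and its methyl group, N4 carries the formal positive charge and no substituent, and C5 is joined to N4 by a drawn triple bond. Neither end of this chain bears a hydrogen.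

In the alkene, C6 and C1 are joined by a double bond drawn trans, and each of the two bears one hydrogen. The hydroxyl group stands on the carbon next to C1, and its oxygen takes part in no bond that changes.

Which atoms join? Two bonds form, C5-C6 and N9-C1. The carbon with the trifluoromethyl group meets the carbon with the methyl group, and the nitrogen with the methyl group meets the carbon with the hydroxymethyl group. C6-C1 drops to a single bond. C5-N4 is drawn triple in the reactant and double in the product.

What is new in the product? It holds a five-membered ring of two nitrogens and three carbons, and neither nitrogen keeps a formal charge. C6 and C1 are now drawn as stereocentres, each with its one hydrogen.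

On geometries from B3LYP-D3(BJ)/def2-SVP throughout: electronic energies in the gas phase, with barriers from the complex of the two partners. The two molecules first bind to a complex that lies 10.2 kcal/mol below them at B3LYP-D3(BJ)/def2-SVP; the saddle point lies above that complex and 2.2 kcal/mol below the separated molecules: hence the barriers here count from the complex. One caution: in a basis of this size each partner borrows the other's basis functions once the two are close, which lowers the complex and the transition state by a few kcal/mol against the separated molecules (basis-set superposition).

At B3LYP-D3(BJ)/def2-SVP this step's barrier is 8.0 kcal/mol, at ωB97M-V/def2-TZVP 11.1 kcal/mol: a move by +3.1 kcal/mol. The class's own record, 285 steps computed alike: a median move of +1.8 kcal/mol, eight of ten from +0.5 kcal/mol to +3.1 kcal/mol: this step lies at the upper edge of that span. For a next step of this class computed alike: add the class's median to the barrier at B3LYP-D3(BJ)/def2-SVP and allow for 1.3 kcal/mol: in eight of ten or more of these steps the sum lay that near the barrier at ωB97M-V/def2-TZVP. This step's own sum, 9.8 kcal/mol, misses its barrier at ωB97M-V/def2-TZVP by 1.3 kcal/mol: within the allowance; taken as it is, the barrier at B3LYP-D3(BJ)/def2-SVP misses that at ωB97M-V/def2-TZVP by 3.1 kcal/mol; this step is one of the 285 steps counted.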